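Notes to self on this four-centre exchange. Start with what sits on the reacting atoms in `C[CH:1]=[C:9](O)O.[H]/N=[C:8](/C)[NH2:6]>>[H]/N=[C:8](/C)[CH:1](C)[C:9](O)(O)[NH2:6]`. C9 carries two hydroxyl groups and is joined by a double bond to C1. C1 carries a methyl group and one hydrogen. In the other partner, C8 carries a methyl group, an imine nitrogen with its hydrogen, and the amino group N6. Neither partner holds a ring.

Now compare the two sides of the drawing. The imine nitrogen stays on C8 with its double bond, both methyl groups stay where they are, and the hydroxyl groups stay on C9. C8 trades N6 for C1, and C9 picks up N6 as its double bond to C1 is used up. Two bonds form, C8-C1 and N6-C9. C8-N6 breaks. C9-C1 drops to a single bond. C9 ends up with four single bonds: two to the hydroxyl groups, one to N6 and one to C1. At the transition state the reacting atoms form a ring of four atoms: C1, C8, N6 and C9. By bond order is meant the Wiberg bond order in the IAO basis.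

What should happen, going by the structures alone? The forecaster reasoned that C1 should be the nucleophilic end, since the two hydroxyl groups on C9 would push electron density onto it. It expected C8 to be the electrophilic end of a carbon-nitrogen double bond, though a weaker one with the amino group on it. The forecaster thought that attack of C1 on C8 would be the natural opening event. It concluded that C8-C1 should change before N6-C9. The forecaster assumed that the two hydroxyl groups would support the charge building at C9, and that the system should pass through a zwitterion-like region. It pictured N6 as leaving C8 only then and swinging over to C9. The forecaster inferred that the transition state should be central because C8-C1 would be largely formed before N6 moved. It expected two stages through one saddle: addition, then amino transfer. The forecaster argued that N6 crossing a four-membered arrangement would keep the barrier high, and that the donating hydroxyl groups would lower it somewhat.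

Now to the path itself. The level is B3LYP-D3(BJ)/def2-SVP in the gas phase and the energies are given in electronic energy, unless something else is named; a barrier is counted from the complex of the two partners. Three bonds are the ones to watch: C8-C1 and C8-N6 on the atom that trades partners, and N6-C9 across the ring. In the calculation, 2% into the stretch of the path in which the bonds change, the electronic energy at B3LYP-D3(BJ)/def2-SVP in the gas phase stands at 21.2 kcal/mol above the complex of the two partners; C8-C1 is 2.45 Å long (bond order 0.06), N6-C9 is 2.55 Å long (0.01), C8-N6 is 1.43 Å long (1.05).

The top of the climb comes next. The calculation has a barrier of 57.9 kcal/mol in electronic energy above the complex of the two partners at B3LYP-D3(BJ)/def2-SVP in the gas phase. Beside it stands a barrier of 57.9 kcal/mol in electronic energy above the complex of the two partners at ωB97M-V/def2-TZVP//B3LYP-D3(BJ)/def2-SVP in the gas phase. On the height: the blind forecast of 32.0 kcal/mol for the barrier in electronic energy above the complex of the two partners at B3LYP-D3(BJ)/def2-SVP in the gas phase came out 25.9 kcal/mol too low.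

Where does the transition state lie? The transition state lies at 50% of the stretch of the path in which the bonds change. The blind forecast that the transition state would be central holds: judged by how far the bond changes have come, the transition state is central. The same three bonds are worth reading again at this saddle point, with C8 as the atom to look at. 50% into the stretch of the path in which the bonds change, the electronic energy at B3LYP-D3(BJ)/def2-SVP in the gas phase stands at 57.9 kcal/mol above the complex of the two partners; C8-C1 is 1.72 Å long (bond order 0.70), N6-C9 is 1.98 Å long (0.41), C8-N6 is 1.58 Å long (0.78). At 50% of that stretch the path is not yet at its end: the energy there lies 69.9 kcal/mol above the minimum at the product end of the path. The step carries a -12.0 kcal/mol reaction energy in electronic energy between the minima at the two ends of the path at B3LYP-D3(BJ)/def2-SVP in the gas phase.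

Do the bonds change together or one after the other? C8-C1 reaches half of its change at 36% of the stretch of the path in which the bonds change. N6-C9 reaches half of its change at 55% of that stretch. C8-N6 reaches half of its change at 63% of that stretch. Next, the saddle point and the path once more, bond against bond. At the transition state, C8-C1 is further along than N6-C9. At the transition state, C8-N6 is less advanced than C8-C1. Along the path C8-N6 lags behind C8-C1. On the sequence, the blind forecast that C8-C1 would change before N6-C9 along the path holds: along the path C8-C1 changes before N6-C9. The forecast that the path would run in two stages does not hold: the path has a single stage.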